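Let us put the two molecules on the board and begin where the forecaster began. On seeing the structures, the forecaster thought that nothing here would run like a gentle shift of electrons around a ring. The forecaster pictured a single event with all the changing bonds moving at once. The forecaster reasoned that a saturated carbon-carbon bond would have to be cut by a hydrogen coming up to a tetrahedral methyl carbon, and it reasoned that such a carbon should be a poor place to receive a hydrogen. Two hydrogen transfers would have to be kept going with that cleavage around a floppy cyclic array. The forecaster thought that the cyano group should help both hydrogen migrations a little. The forecaster judged the ethyl group of the alcohol to be unactivated, so it reasoned that the carbon-carbon cleavage would carry the main cost. From this it expected a barrier of the kind that forced many-centre fragmentations should have. The forecaster also judged that the step would run against the energy. The forecaster concluded that the saddle point should lie late, with the carbon-carbon bond expected to be stretched toward rupture and the hydroxyl hydrogen expected to be on its way to nitrogen.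

Now we name things properly. In what follows, partner A is `C[CH2:8][C:11]#[N:4]`, which bears N4, C8, H8 and C11, and partner B is `[CH3:6][CH2:10][OH:3]`, which bears H3, O3, C6 and C10. We read the changes off the drawing. H3 leaves O3 and goes to N4, so O3-H3 breaks and H3-N4 forms. H8 leaves C8 and goes to the methyl carbon, so C8-H8 breaks and C6-H8 forms. C10-C6 breaks, and the methyl group leaves with H8 as `C`. The other two products are `[CH2:10]=[O:3]`, which keeps O3 and C10, and `C[CH:8]=[C:11]=[NH:4]`, which keeps C8, C11 and N4. The reacting atoms close a ring of eight at the saddle point.

We take the geometry next, starting with the carbon-carbon bond of partner B. The optimised path has C10-C6 at 1.52 Å at the reactant end of the path, and the saddle point has C10-C6 at 2.20 Å at the transition state. On this distance, the forecast of 2.20 Å for C10-C6 was exactly right, which counts as a hit.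

Then the hydroxyl bond. It starts with O3-H3 at 0.97 Å at the reactant end of the path, and we find O3-H3 at 1.07 Å at the transition state. The forecast of 1.30 Å for O3-H3 was 0.23 Å too long. The hydrogen bound for the methyl carbon sits between its two carbons, with C8-H8 at 1.62 Å and C6-H8 at 1.29 Å.

How far has each bond come? A word on terms: by bond order is meant the Wiberg bond order in the IAO basis, by charge the IAO charge, at B3LYP-D3(BJ)/def2-SVP. For the cleavage in partner B, C10-C6 has made 68% of its change in bond order at the transition state. For the hydrogen leaving the carbon next to the cyano group, C8-H8 has made 68% of its change in bond order, and on the receiving side C6-H8 has made 59% of its change in bond order. The other transfer gives different figures: O3-H3 has made 31% of its change in bond order, and H3-N4 has made 27% of its change in bond order. Over the whole set, the several forming and breaking bonds have made 51% of their change in bond order on average. Regarding the place of the saddle point along the path, the blind forecast that the transition state would be late does not hold: the saddle point is central.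

What moves in the imaginary mode? The structure has a single imaginary frequency of 1211i cm-1. Within it, of the stretching of the several forming and breaking bonds in the imaginary mode, C8-H8 makes up 50%, while of the stretching of the several forming and breaking bonds in the imaginary mode, C6-H8 makes up 36%.

What remains is the energy, and here we fix our convention: energies are given in electronic energy at ωB97M-V/def2-TZVP//B3LYP-D3(BJ)/def2-SVP in the gas phase, unless something else is named, and a barrier is counted from the separated molecules. We can look at what it costs to bend each molecule into shape, and there the electronic distortion energy of partner A at B3LYP-D3(BJ)/def2-SVP in the gas phase, 44.6 kcal/mol, is smaller than that of partner B, 76.0 kcal/mol. Against that cost stands an electronic interaction energy of -41.8 kcal/mol between the two distorted partners at the transition state at B3LYP-D3(BJ)/def2-SVP in the gas phase. At the level of the geometry we get a barrier of 78.9 kcal/mol in electronic energy above the separated molecules at B3LYP-D3(BJ)/def2-SVP in the gas phase. The reaction as a whole comes with a reaction energy of 41.4 kcal/mol in electronic energy between the separate, relaxed molecules of the two sides at ωB97M-V/def2-TZVP//B3LYP-D3(BJ)/def2-SVP in the gas phase. Finally the climb itself, for which the calculation gives a barrier of 91.4 kcal/mol in electronic energy above the separated molecules at ωB97M-V/def2-TZVP//B3LYP-D3(BJ)/def2-SVP in the gas phase. Set against that number, the blind forecast of 85.0 kcal/mol for the barrier in electronic energy above the separated molecules at ωB97M-V/def2-TZVP//B3LYP-D3(BJ)/def2-SVP in the gas phase was 6.4 kcal/mol too low.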